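`CCS[C@:5]1([F:8])C=CC([N+](=O)[O-])=C[N-]1`

The carbon C5 stands at the centre of the reactant. It carries the fluorine F8, the sulfur of an ethylthio group and two ring neighbours: the ring nitrogen, drawn with a formal negative charge, and a ring carbon that belongs to a carbon-carbon double bond. The ring has six atoms. A nitro group sits on the ring carbon para to C5, and that carbon is joined by a double bond to the carbon next to the ring nitrogen.

What does the step do to these groups? The reaction as drawn is `CCS[C@:5]1([F:8])C=CC([N+](=O)[O-])=C[N-]1>>CCS[c:5]1ccc([N+](=O)[O-])cn1.[F-:8]`. As drawn, from left to right, this step is an elimination step of a nucleophilic aromatic substitution (the halide leaves the sigma complex). One bond breaks, C5-F8, and the fluorine leaves as fluoride with the negative charge. The ethylthio group stays on C5, and the ring nitrogen of the product carries no formal charge.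

How high should the barrier be? The forecaster reasoned that the negative charge would spread from the ring nitrogen onto the nitro oxygens. It thought that this would make the reactant a comfortable resting state. The forecaster judged the carbon-fluorine bond to be strong and the departing anion to be small and hard. Against that, the forecaster argued that the recovering ring would supply a large driving force.

And where should the step end? The forecaster expected energy to be released, because the restored ring and the loss of the tetrahedral centre should outweigh the cost of setting a small anion free. It reasoned that the delocalised reactant would keep that release within bounds.

How high is the saddle point, then? Energies are given in electronic energy at ωB97M-V/def2-TZVP//B3LYP-D3(BJ)/ma-def2-SVP (with p functions on hydrogen) in a conductor-like polarizable continuum model of dimethyl sulfoxide and a barrier is counted from the reactant at its lowest located minimum, unless something else is named; the geometries were optimised in that medium too. The climb from the reactant comes out as a 4.5 kcal/mol barrier in electronic energy above the reactant at its lowest located minimum at ωB97M-V/def2-TZVP//B3LYP-D3(BJ)/ma-def2-SVP (with p functions on hydrogen) in a conductor-like polarizable continuum model of dimethyl sulfoxide. The blind forecast of 11.0 kcal/mol for the barrier in electronic energy above the reactant at its lowest located minimum at ωB97M-V/def2-TZVP//B3LYP-D3(BJ)/ma-def2-SVP (with p functions on hydrogen) in a conductor-like polarizable continuum model of dimethyl sulfoxide came out 6.5 kcal/mol too high.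

Does the count change with its starting point? The minimum at the reactant end of the path is a starting point of its own, and from it the calculation finds a 4.2 kcal/mol barrier in electronic energy above the minimum at the reactant end of the path at ωB97M-V/def2-TZVP//B3LYP-D3(BJ)/ma-def2-SVP (with p functions on hydrogen) in a conductor-like polarizable continuum model of dimethyl sulfoxide.

What do other levels make of the same geometries? With the saddle point and the minima on both sides kept as optimised at B3LYP-D3(BJ)/ma-def2-SVP (with p functions on hydrogen), the barrier in electronic energy above the reactant at its lowest located minimum in a conductor-like polarizable continuum model of dimethyl sulfoxide comes to 2.4 kcal/mol at B3LYP-D3(BJ)/ma-def2-SVP (with p functions on hydrogen), 2.7 kcal/mol at B3LYP-D3(BJ)/def2-TZVP, 4.5 kcal/mol at ωB97X-D/def2-TZVP and 4.5 kcal/mol at ωB97M-V/def2-TZVP.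

Where does the step lead? The step has a reaction energy that comes to -1.0 kcal/mol in electronic energy between the separate, relaxed molecules of the two sides at ωB97M-V/def2-TZVP//B3LYP-D3(BJ)/ma-def2-SVP (with p functions on hydrogen) in a conductor-like polarizable continuum model of dimethyl sulfoxide. The blind forecast of -7.0 kcal/mol for the reaction energy in electronic energy between the separate, relaxed molecules of the two sides at ωB97M-V/def2-TZVP//B3LYP-D3(BJ)/ma-def2-SVP (with p functions on hydrogen) in a conductor-like polarizable continuum model of dimethyl sulfoxide came out 6.0 kcal/mol too low. The path has a reaction energy that comes to -4.8 kcal/mol in electronic energy between the minima at the two ends of the path at ωB97M-V/def2-TZVP//B3LYP-D3(BJ)/ma-def2-SVP (with p functions on hydrogen) in a conductor-like polarizable continuum model of dimethyl sulfoxide. The path also has a reaction energy that comes to -13.1 kcal/mol in electronic energy between the minima at the two ends of the path at B3LYP-D3(BJ)/ma-def2-SVP (with p functions on hydrogen) in a conductor-like polarizable continuum model of dimethyl sulfoxide.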